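`CO/[CH:6]=[CH:8]/[CH:9]=[CH:1]/C.FC(F)(F)[CH:2]=[O:4]>>CO[C@@H:6]1[CH:8]=[CH:9][C@H:1](C)[C@@H:2](C(F)(F)F)[O:4]1`

`C/[CH:1]=[CH:9]/[CH:8]=[CH:6]/CO.FC(F)(F)[CH:2]=[O:4]>>C[C@@H:1]1[CH:9]=[CH:8][C@H:6](CO)[O:4][C@H:2]1C(F)(F)F`

One class holds both reactions shown: taken from left to right as drawn, either one is a hetero-Diels-Alder reaction of a diene with a heterodienophile.

One group separates the methoxy member from the hydroxymethyl member: the substituent on C6, a methoxy group in the former and a hydroxymethyl group in the latter. Two molecules stand on the left-hand side of each reaction. One is an open-chain diene with the double bonds C8-C6 and C1-C9, linked through the single bond C9-C8; C1 carries a methyl group and C6 the varied group. The other is trifluoroacetaldehyde, in which C2 carries a trifluoromethyl group and is double-bonded to O4. One molecule stands on the right-hand side of each reaction: a six-membered ring of O4, C2, C1, C9, C8 and C6. Two bonds are new there, C1-C2 and C6-O4. C8-C6, C1-C9 and C2-O4 each drop to a single bond, and C9-C8 rises to a double bond. On both sides the varied group sits on C6, an atom whose bonds change. In the methoxy member the group's oxygen is bonded to C6, so on the right-hand side C6 carries two oxygen atoms, O4 and the methoxy oxygen. In the hydroxymethyl member the group's methylene carbon is bonded to C6 and carries the hydroxyl oxygen, so on the right-hand side O4 is the one oxygen atom on C6.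

At neither level is a structure relaxed again: reactants and products stand as optimised at B3LYP-D3(BJ)/def2-SVP; what is compared throughout is the electronic reaction energy in the gas phase; either member's reaction energy is a difference between the separate, relaxed molecules of the two sides: right-hand side less left-hand side; lower means more negative or less positive, and a lower member is named only where the two differ by more than 1.0 kcal/mol.

At M06-2X/def2-TZVP, -38.1 kcal/mol is computed as the reaction energy of the methoxy member, -36.2 kcal/mol as that of the hydroxymethyl member: the methoxy member is lower in reaction energy by 1.9 kcal/mol.

Taken at ωB97M-V/def2-TZVP, the reaction energy is -38.5 kcal/mol in the methoxy member's case and -36.1 kcal/mol in the hydroxymethyl member's, so that the methoxy member lies 2.4 kcal/mol lower.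

The hydroxymethyl member's reaction energy less the methoxy member's equals the energy of an exchange on paper, in which the hydroxymethyl member's reaction runs forwards and the methoxy member's backwards.

Putting ωB97M-V/def2-TZVP in place of M06-2X/def2-TZVP shifts the methoxy member's reaction energy by -0.4 kcal/mol and the hydroxymethyl member's by +0.1 kcal/mol; the difference between the two changes by 0.5 kcal/mol, from +1.9 kcal/mol to +2.4 kcal/mol.

For this class the count runs over 527 pairs, which draw on 530 reactions: this change of level shifts a reaction energy by 0.7 kcal/mol and the difference within a pair by 0.2 kcal/mol, median sizes; in eight pairs out of ten the difference changes by at most 0.5 kcal/mol; of 373 pairs with a lower member at M06-2X/def2-TZVP, that member is still the lower at ωB97M-V/def2-TZVP in 354, the other one in none, and the call is too close in 19; this pair was itself counted.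

On a further pair from this class, take the difference at ωB97M-V/def2-TZVP to be its value at M06-2X/def2-TZVP: within 0.5 kcal/mol of that value eight times out of ten; the lower member stays the lower in 354 of 373 pairs that can be ranked; one reaction energy alone shifts by 0.7 kcal/mol in the median, at least double the 0.2 kcal/mol of a difference; agreement between the two settings is counted; the accuracy of either level is a separate matter.

The rule, applied to this pair, misses by 0.5 kcal/mol, within the 0.5 kcal/mol allowed; at M06-2X/def2-TZVP as at ωB97M-V/def2-TZVP, the lower reaction energy belongs to the methoxy member.

How often such an estimate holds was counted on some computed cases of the class; for further cases it may hold less often.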